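Start with what you can read off the drawing: `CN(C)/[C:5](=[CH:2]/[CH:9]=[CH2:3])[CH:6]=[CH2:8]>>CN(C)[C:5]1=[CH:6][CH2:8][CH2:3][CH:9]=[CH:2]1`. As drawn, from left to right, this step is a 6 pi electrocyclic ring closure.

What sits on the reacting atoms? The chain carries one substituent, a dimethylamino group, a nitrogen with two methyl groups, and you find it on C5. Every other position of the chain bears hydrogen: C2, C6 and C9 carry one each, while C3 and C8 carry two each. Those two carbons are the methylene ends of the chain.

Now walk along the chain, and you meet six carbons in a row: C3, C9, C2, C5, C6, C8. How are they joined? Three double bonds alternate with two single bonds. C3-C9 is the double bond at one end. C6-C8 is the double bond at the other end. C2-C5 is the double bond in the centre, so the dimethylamino group stands on a carbon of that central double bond. C9-C2 and C5-C6 are the single bonds in between, and C5 is therefore a neighbour of C6, one carbon away from the methylene end C8.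

Which bonds change? One bond forms and none breaks: C3-C8 forms, and it joins the two methylene ends. What happens to the three double bonds of the chain? C3-C9 drops to a single bond. C6-C8 drops to a single bond. C2-C5 drops to a single bond. And the two single bonds? C9-C2 rises to a double bond. C5-C6 rises to a double bond.

The product holds a new six-membered ring made of all six chain carbons, with two double bonds in it. C3 and C8 are now bonded methylene groups of that ring, and the dimethylamino group stands on C5, now a ring carbon of a double bond.

B3LYP-D3(BJ)/def2-SVP for energies, geometries and harmonic frequencies alike, an ideal gas at 298.15 K and 1 atm; in this class one molecule passes through the saddle point, and barriers count from the reactant at its lowest located minimum. Added here are the changes in zero-point energy and thermal enthalpy and the entropy term, which is minus the temperature times the change in entropy. In electronic energy 26.3 kcal/mol, in free energy 26.6 kcal/mol: this reaction's correction comes to +0.3 kcal/mol. By itself the entropy term is +1.3 kcal/mol: on one molecule's way to the saddle point, translation and nearly all rotation stay as they were. In the 173 reactions counted for this class the median correction is +0.8 kcal/mol, four in five from 0.0 kcal/mol to +1.3 kcal/mol; here it lies inside that range. A margin of 0.8 kcal/mol around the electronic barrier plus 0.8 kcal/mol took in at least four in five of these reactions: keep it for a further reaction. 26.3 kcal/mol plus 0.8 kcal/mol makes 27.1 kcal/mol; computed: 26.6 kcal/mol; the gap, 0.5 kcal/mol, lies inside the margin.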